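The bonds I have to make in `C[N-:3][N+:8]#[C:9]C(F)(F)F.C=[C:2]=[CH2:7]>>C=[C:2]1[N:3](C)[N:8]=[C:9](C(F)(F)F)[CH2:7]1` are C9-C7 and N3-C2, two new bonds between the two molecules. The step drawn here, read from left to right, is a 1,3-dipolar cycloaddition of a nitrile imine to an alkene. Nothing has to be pulled apart as drawn: every pair of atoms linked on the left stays linked on the right. The change in the drawing lies in the multiple bonds. C9-N8 is drawn as a triple bond on the left and as a double bond on the right. C7-C2 drops to a single bond. N3-N8 is drawn single on both sides.

Now the groups, as any chemist reads them off the page. The left-hand molecule, `C[N-:3][N+:8]#[C:9]C(F)(F)F`, reacts through a chain of three atoms: N3, N8 and C9. N3 carries the formal minus charge and a methyl group. N8 carries the formal plus charge and no group at all. C9 carries a trifluoromethyl group. The other molecule, `C=[C:2]=[CH2:7]`, is allene, a chain of three carbons joined by two double bonds. C2 is the central carbon and has no hydrogen on it. C7 is a methylene end with two hydrogens. The second methylene end has no label, takes no new bond and stays double-bonded to C2.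

The product is `C=[C:2]1[CH2:7][C:9](C(F)(F)F)=[N:8][N:3]1C`, a five-membered ring with no formal charges left. Walking round it from C2, I pass N3, N8, C9 and C7, and then I am back at C2. So the two ends of the three-atom chain land on neighbouring carbons of the allene: C9 takes the methylene end C7, and N3 takes the central carbon C2. The methyl group stays on N3 and the trifluoromethyl group stays on C9. C7 is now a ring methylene between C9 and C2, and C2 holds the unlabelled methylene as a double bond outside the ring.

At the saddle point the reacting atoms form a ring of five atoms. How far have C9-C7 and N3-C2 come by then, and where does that place this step among others of its kind?

Energies are electronic, at B3LYP-D3(BJ)/def2-SVP in the gas phase, counted from the complex of the two partners; how far a bond has come means the share made of its change in Wiberg bond order between the path's two ends. This step's barrier is 9.8 kcal/mol and its reaction energy -83.2 kcal/mol. The saddle point in numbers: C9-C7 2.32 Å (bond order 0.24) and N3-C2 2.50 Å (bond order 0.17). At the saddle point the two forming bonds have come 19% of their way on the mean; its class, 273 steps computed alike, has a median of 23%, with eight of ten from 19% to 26%: this step lies at the lower edge of that span, within a point of its end. Of these steps the half with a reaction energy of -56.0 kcal/mol or under has its saddle points at a median of 22%, the other half at 25%: in this class the bonds have come less far at the saddle points of the more downhill steps; this step is of the more downhill half. Three classes computed alike, in the order of their median reaction energies, each with that median and with the median of how far the bonds have come at its saddle points: this step's class, 273 steps: -56.0 kcal/mol, 23%; a hetero-Diels-Alder reaction of a heterodiene with an alkene, 165 steps: -29.0 kcal/mol, 35%; a loss of dihydrogen from a cyclohexa-1,4-diene to an arene, 45 steps: -3.4 kcal/mol, 47%. In this step's class the bonds have come within 4 points of the class's median in eight of ten or more of the steps: so much to allow for on a next step of the class; less far the more downhill that next step is.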